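The drawing: `c1c[o:8][c:6]([cH:7]1)[C:2]([NH:9][c:1]1[cH:4]c(Br)cc2c1N(S(=O)(c1ccc(OC)cc1)=O)CC2)=[O:5]`. Begin at the methoxy group on the outer benzene ring and cross that ring to the sulfonyl group opposite it. The sulfur sits on the nitrogen of an indoline, and the fused benzene ring of that indoline carries a bromine. Walk on from the carbon bonded to the indoline nitrogen to its neighbour C1, which holds N9, with C4 on the other side of C1, next to the bromine carbon. N9 holds H9 and the carbonyl carbon C2, C2 holds O5, and C2 also bonds to C6 of a furan ring whose oxygen is O8. The moving part is C2-N9. What happens here is a turn around the carbon-nitrogen bond of an N-aryl amide. Both ends of the step carry this one drawing, and only the turn sets them apart. The source of both geometries and energies is a neural network potential named OrbMol v2.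

The forecaster read the start, with C1 on the side of O5, as the ordinary trans secondary amide, its C2-N9 bond stiffened by the nitrogen lone pair feeding the carbonyl. There H9 pointed away from O5, near the furan oxygen O8 and towards the sulfonyl oxygens, and the forecaster thought the gas phase would reward those contacts, with the hydrogen on C4 touching O5 weakly as well. The end form looked worse to the forecaster: H9 beside O5, the aryl ring pushed at the furan and forced to twist out of the amide plane, the contacts to O8 and the sulfonyl lost or weakened, and perhaps O5 and O8 repelling each other. That added up, in the forecaster's reckoning, to an uphill step. At the saddle the forecaster pictured the lone pair leaving the carbonyl and N9 pyramidalising, with the lost amide stabilisation only partly repaid by the furan's conjugation with the carbonyl and the lone pair's overlap with the aryl ring. The aryl group and the electron-rich furan carbonyl were thought to pull the barrier below that of simple amides, while the lost hydrogen bond from a well stabilised start pushed it back up. The forecaster also placed C2-N9 at the saddle near single-bond length.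

Now for what the calculation found, energies first. Gas-phase electronic energy is meant, counted from the starting minimum, except where stated. The saddle point stands at a 14.8 kcal/mol barrier in electronic energy. The barrier comes from a single initial conformer. For the barrier in electronic energy the forecast came to 19.0 kcal/mol, 4.2 kcal/mol too high. The same saddle carries a barrier of 15.1 kcal/mol in free energy at 298 K, low modes after Grimme. Counted from the start, the final form is 7.8 kcal/mol higher in electronic energy. The guess for end minus start in electronic energy, 6.0 kcal/mol, turned out 1.8 kcal/mol too low. The free energy of the step at 298 K comes to 7.6 kcal/mol. That leaves 7.0 kcal/mol in electronic energy for the reverse step.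

Then the geometry, walked along the same atoms. C1 and H9 trade places: C1 is on the side of O5 in the form it leaves, H9 in the form it reaches. At the saddle point both groups on N9 lean away from O5, one on each face of the carbonyl plane. The dihedral angle O5-C2-N9-H9 is about -175° in the form it leaves, 110° at the saddle and about 25° in the form it reaches. In the form it leaves the torsion O5-C2-N9-C1 is about 0°, at the saddle point -113°, in the form it reaches about -170°. In the form it leaves C2-N9 is 1.37 Å, at the transition state 1.43 Å, in the form it reaches 1.37 Å. The guess for the axis at the transition state, 1.44 Å, proved 0.01 Å too long. The angle sum at N9 moves from 360° through about 345° in the transition structure to 359°. Just one of the two paths over the top was computed. C2-C6 is 1.48 Å in the form it leaves, 1.47 Å at the transition state and 1.48 Å in the form it reaches. At the saddle point the departure from flat about C2-C6 comes to about 0°; it is about 0° in the form it leaves and about 25° in the form it reaches. The distance H9···O8 runs from 2.2 Å in the form it leaves to 2.9 Å at the saddle point and to 3.8 Å in the form it reaches. A turn about C1-N9 comes with the motion. The twist about C1-N9 (zero when flat) goes from about 20° in the form it leaves to about 20° in the transition structure and to about 45° in the form it reaches. The potential approximates ωB97M-V/def2-TZVPD.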